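`C=C[N:7]=[N+:6]=[N-:1].CCC(=O)/[CH:5]=[CH:8]\C`

Five atoms make up the ring in which the bonds change: N7, N6 and N1 of the azide, and C5 and C8 of the alkene. Three of them come from one molecule and two from the other. Take nothing on trust beyond the drawing, and start there. The step as drawn runs `C=C[N:7]=[N+:6]=[N-:1].CCC(=O)/[CH:5]=[CH:8]\C>>C=C[N:7]1[N:6]=[N:1][C@H:5](C(=O)CC)[C@@H:8]1C`.

The step drawn here, read from left to right, is a 1,3-dipolar cycloaddition of an azide to an alkene.

In `C=C[N:7]=[N+:6]=[N-:1]` a vinyl group stands on N7, N6 carries the positive formal charge, and N1, the terminal nitrogen, carries the negative one. In `C/[CH:8]=[CH:5]\C(=O)CC` a double bond joins C5 and C8; C5 bears the ketone carbonyl group with its ethyl group, and C8 bears a methyl group. The product `C=C[N:7]1[N:6]=[N:1][C@H:5](C(=O)CC)[C@@H:8]1C` shows what has to happen: N7-C8 forms and N1-C5 forms, two new bonds, so a ring closes through N7, N6, N1, C5 and C8. C8-C5 drops to a single bond, and N7-N6 drops to a single bond. The vinyl group, the carbonyl group and the methyl group all stay outside the ring.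

All of this comes from the drawing alone. What the drawing leaves open is short to list: the place of the transition state on the path, the state of N7-C8 and N1-C5 there, and the height of the barrier. For those the calculation has to speak. Here the level is B3LYP-D3(BJ)/def2-SVP in the gas phase, energies are told in electronic energy and a barrier is measured from the complex of the two partners, save where something else is named. The bond orders are of Wiberg's kind, in the IAO basis and the charges are IAO charges. The path has a single stage.

Where, then, do N7 and C8, and N1 and C5, stand in relation to each other near the start of the stretch? 2% of the way along the stretch of the path in which the bonds change, the electronic energy at B3LYP-D3(BJ)/def2-SVP in the gas phase lies 9.1 kcal/mol above the complex of the two partners; N7-C8 measures 2.50 Å (bond order 0.06), N1-C5 measures 2.72 Å (0.04).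

Where does the transition state lie? The transition state lies at 46% of the stretch of the path in which the bonds change.

And how long are N7-C8 and N1-C5 at that point, and what bond orders do they carry? 46% of the way along the stretch of the path in which the bonds change, the electronic energy at B3LYP-D3(BJ)/def2-SVP in the gas phase lies 18.1 kcal/mol above the complex of the two partners; N7-C8 measures 2.10 Å (bond order 0.35), N1-C5 measures 2.20 Å (0.33). The path goes on beyond the point at 46% of that stretch: the energy there is still 33.7 kcal/mol above the minimum at the product end of the path. The whole step comes with a reaction energy of -15.6 kcal/mol at B3LYP-D3(BJ)/def2-SVP in the gas phase, in electronic energy, between the minima at the two ends of the path.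

How high is the barrier that has to be paid for all this? The climb comes out as an 18.1 kcal/mol barrier at B3LYP-D3(BJ)/def2-SVP in the gas phase, in electronic energy, above the complex of the two partners. Beside it stands a 22.0 kcal/mol barrier at ωB97M-V/def2-TZVP//B3LYP-D3(BJ)/def2-SVP in the gas phase, in electronic energy, above the complex of the two partners.

At the transition state the carbonyl group on C5 is s-cis: its oxygen stands on the same side of its bond to C5 as the double bond C8-C5.

And how far have the bond changes come at that transition state? Judged by how far the bond changes have come at the transition state, 35% on average (under 40% early, over 60% late), the transition state is early; the per cent of the stretch says where it lies on the way, which is another measure.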